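Which bonds change when this allyl sulfinate becomes the sulfone, and what does the calculation say of its barrier?

Start with the groups on the reacting atoms, which the drawing shows: `COC(=O)c1ccc([S@@:7](=O)[O:8][CH2:2][CH:3]=[CH2:9])cc1>>COC(=O)c1ccc([S@:7](=O)([CH2:9][CH:3]=[CH2:2])=[O:8])cc1`. As drawn, from left to right, this step is a [2,3] rearrangement of an allyl sulfinate to an allyl sulfone.

In the reactant, S7 has three partners: the benzene ring, a doubly bonded oxygen and the singly bonded O8. The benzene ring holds a methyl ester group para to S7. O8 links S7 to the methylene carbon C2. C2 is joined to C3, a carbon with one hydrogen, and C3 is double-bonded to C9, the methylene end of the allyl chain. The chain thus has three carbons, with oxygen on one end and a bare alkene carbon on the other.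

Now take the bonds one at a time. C9-S7 forms, joining the alkene end of the chain to sulfur. C2-O8 breaks in the same step. C3-C2 rises to a double bond, and C9-C3 drops to a single bond. O8-S7 rises to a double bond.

In the product, S7 has four partners: the benzene ring, two doubly bonded oxygens and C9. C9 is a methylene carbon attached to C3, and C2 is the new alkene end of the chain. At the saddle point, S7, O8, C2, C3 and C9 form a ring of five atoms.

All barriers rest on electronic energies from B3LYP-D3(BJ)/def2-SVP; every barrier is taken from the reactant at its lowest located minimum; nothing was optimised in a solvent model: the gas-phase geometries are kept, and the energy in such a model is computed on them as they are. This step has a barrier of 35.0 kcal/mol in the gas phase and one of 32.2 kcal/mol in a conductor-like polarizable continuum model of acetonitrile, and the shift is -2.8 kcal/mol. Taking the 96 counted steps of the class together, the median shift of the barrier is -3.2 kcal/mol; eight of ten lie between -4.4 kcal/mol and -2.5 kcal/mol; this step is one of the counted; it lies within that span. If a further step of this class is in question, the barrier in the conductor-like model of acetonitrile is estimated as the one in the gas phase less 3.2 kcal/mol; the margin that goes with the estimate is 1.2 kcal/mol, the span's greatest distance from the median; the margin is on the shift alone, not on how true the continuum model is. With this step's own numbers the rule reads 35.0 kcal/mol less 3.2 kcal/mol, or 31.8 kcal/mol, beside 32.2 kcal/mol computed in the conductor-like model of acetonitrile, a distance of 0.4 kcal/mol, inside the margin; the barrier in the gas phase, left as it is, lies 2.8 kcal/mol from the value computed in the conductor-like model of acetonitrile.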